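How close can somebody come to the barrier and the transition state of this step with nothing but the drawn structures?

Let us begin with what the forecaster could see: the structures, the bonds that change, the level and the medium. It could see no number from the calculation. You can start from the same place, so look at the drawing first. The step is drawn like this: `CO[c:1]1[cH:8][cH:3]c(=O)o[cH:7]1.C[C:5]#[C:9]Br>>CO[C:1]1=[CH:8][C@H:3]2C(=O)O[C@@H:7]1[C:5](C)=[C:9]2Br`. The step drawn here, read from left to right, is a Diels-Alder reaction of a 2-pyrone with an alkyne. Partner A is `CO[c:1]1[cH:8][cH:3]c(=O)o[cH:7]1`, which bears C1, C3, C7 and C8, and partner B is `C[C:5]#[C:9]Br`, which bears C5 and C9.

Now read the atoms off one at a time. In partner A, C1 carries the methoxy group and is joined to C7 and C8. C7 is also bonded to the ring oxygen, and C3 is bonded to the carbonyl carbon. In partner B, C5 carries the methyl group and C9 carries the bromine. Two bonds form, C3-C9 and C7-C5. In the product, C1 and C8 share a double bond, as do C5 and C9, and the carbonyl carbon and the ring oxygen bridge C3 and C7.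

From there the forecaster worked toward the barrier. The forecaster reasoned that partner A would be a fairly poor diene because its ring would have to give up some delocalisation. The forecaster judged that bromine would withdraw only weakly and that the methyl group would donate slightly. It expected a high free-energy barrier for such a pairing in the gas phase.

Then it turned to the two forming bonds. The forecaster argued that the methoxy group would push electron density onto C7 and make that end of the diene the more nucleophilic one. It reasoned that C3 should be less nucleophilic beside the carbonyl carbon. The forecaster thought that the bromine lone pairs would soften C9. The forecaster concluded that C7-C5 would be the shorter forming bond and that C3-C9 would be somewhat longer. The forecaster pictured both bonds as partly made, and it concluded that the transition state would sit in the middle of the path.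

Now we can leave the structures and turn to the calculation. What follows is free energy (low modes after Grimme, 1 M) at ωB97X-D/def2-SVP on geometries from B3LYP-D3(BJ)/def2-SVP in the gas phase wherever nothing else is named, with each barrier counted from the separated molecules.

Take the climb first. One figure for it is a barrier of 18.3 kcal/mol in electronic energy above the separated molecules at B3LYP-D3(BJ)/def2-SVP in the gas phase. The figure to judge is a barrier of 34.7 kcal/mol in free energy (low modes after Grimme, 1 M) above the separated molecules at ωB97X-D/def2-SVP//B3LYP-D3(BJ)/def2-SVP in the gas phase. The blind forecast of 31.0 kcal/mol for the barrier in free energy (low modes after Grimme, 1 M) above the separated molecules at ωB97X-D/def2-SVP//B3LYP-D3(BJ)/def2-SVP in the gas phase was 3.7 kcal/mol too low. The step as a whole comes with a -37.5 kcal/mol reaction energy in free energy (low modes after Grimme, 1 M) between the separate, relaxed molecules of the two sides at ωB97X-D/def2-SVP//B3LYP-D3(BJ)/def2-SVP in the gas phase.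

Next comes the price of reshaping the two molecules. The electronic distortion energy of partner A at B3LYP-D3(BJ)/def2-SVP in the gas phase, 17.1 kcal/mol, is larger than that of partner B, 15.8 kcal/mol. Against that cost stands an electronic interaction energy of -14.7 kcal/mol between the two distorted partners at the transition state at B3LYP-D3(BJ)/def2-SVP in the gas phase. Which pair of frontier orbitals lies closest? The gap from the HOMO of partner B to the LUMO of partner A at B3LYP-D3(BJ)/def2-SVP, 5.0 eV, is smaller than the gap from the HOMO of partner A to the LUMO of partner B at B3LYP-D3(BJ)/def2-SVP, 6.4 eV. One definition comes in here: by bond order is meant the Wiberg bond order in the IAO basis, by charge the IAO charge, at B3LYP-D3(BJ)/def2-SVP. And where has the charge gone by the saddle point? Partner A has given up 0.06 e of charge at the transition state, and partner B has taken up 0.06 e of charge at the transition state.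

Now look at the forming bonds one at a time. On the carbonyl side, the optimised structure has a C3-C9 distance of 2.40 Å at the transition state. The forecast of 2.32 Å for C3-C9 was 0.08 Å too short, which counts as a hit. On the methoxy side, the same structure has a C7-C5 distance of 2.22 Å. The forecast of 2.22 Å for C7-C5 was exactly right, which counts as a hit. The path ends with a C3-C9 distance of 1.53 Å at the product end of the path and a C7-C5 distance of 1.53 Å.

Then there is the question of how far the electrons have moved. The forming bonds show C3-C9 with a bond order of 0.24 at the transition state and C7-C5 with a bond order of 0.31. Inside the ring of partner A stand C8-C1 with a bond order of 1.34, C3-C8 with a bond order of 1.45 and C1-C7 with a bond order of 1.32. Partner B has C9-C5 with a bond order of 2.40. Along the path the bonds change in one stage. Expressed as progress, C3-C9 stands at 25% of its change in bond order at the transition state, and C7-C5 stands at 33% of its change in bond order. The two forming bonds have made 29% of their change in bond order on average, with a synchronicity of 0.86 at the transition state.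

That leaves the place of the saddle point on the path. The blind forecast that the transition state would be central does not hold: this is an early transition state.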